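What sits on the reacting atoms? In `C[C:3](C)=[CH:1]OC(F)(F)F`, C3 carries two methyl groups, while C1 carries one hydrogen and an oxygen bearing the trifluoromethyl group. In `CC[N:5]=[N+:6]=[N-:4]`, N5 carries the ethyl group and N4 is the end nitrogen of the azide. The step as drawn is `CC[N:5]=[N+:6]=[N-:4].C[C:3](C)=[CH:1]OC(F)(F)F>>CC[N:5]1[N:6]=[N:4][C@@H:1](OC(F)(F)F)[C:3]1(C)C`. As drawn, from left to right, this step is a 1,3-dipolar cycloaddition of an azide to an alkene. N5-C3 forms, N4-C1 forms, and C3-C1 and N5-N6 each drop to a single bond. The product `CCN1N=N[C@@H](OC(F)(F)F)C1(C)C` holds a five-membered ring.

What might one expect before any number? The forecaster reasoned that the oxygen would push electron density onto C1 (mistakenly, as an enol ether's oxygen pushes it onto the far carbon, here C3) and that N4 would be the electrophilic end of the azide. It thought the trifluoromethyl group would strongly weaken that push. It expected the two methyl groups on C3 to raise the cost of distortion. The forecaster judged the alkyl azide to be an unactivated partner. For the energy of reaction, the forecaster reasoned that exchanging two pi bonds for two sigma bonds would release energy. It expected the loss of the azide's electronic stabilisation and the methyl groups beside N5 to erode some of that release.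

What has to be known next is the height of the barrier, and that word needs fixing beforehand. Energies are given in electronic energy at ωB97M-V/def2-TZVP//B3LYP-D3(BJ)/def2-SVP in the gas phase and a barrier is counted from the separated molecules, unless something else is named. On that footing, the calculation gives a barrier of 22.8 kcal/mol above the separated molecules, in electronic energy at ωB97M-V/def2-TZVP//B3LYP-D3(BJ)/def2-SVP in the gas phase. The blind forecast of 21.0 kcal/mol for the barrier in electronic energy above the separated molecules at ωB97M-V/def2-TZVP//B3LYP-D3(BJ)/def2-SVP in the gas phase lies 1.8 kcal/mol under the calculated value and counts as a hit.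

Is that the only number the saddle point can carry? Vibrations at rest come in next, with a barrier of 23.6 kcal/mol above the separated molecules, in electronic energy with zero-point energy at ωB97M-V/def2-TZVP//B3LYP-D3(BJ)/def2-SVP in the gas phase. The barrier, counted from the separated molecules, moves by 0.8 kcal/mol when electronic energy with zero-point energy takes the place of electronic energy at B3LYP-D3(BJ)/def2-SVP in the gas phase: the two values count as about the same. What of the heat content? The next value is a barrier of 23.0 kcal/mol above the separated molecules, in enthalpy at ωB97M-V/def2-TZVP//B3LYP-D3(BJ)/def2-SVP in the gas phase. The barrier, counted from the separated molecules, moves by 0.2 kcal/mol when enthalpy takes the place of electronic energy at B3LYP-D3(BJ)/def2-SVP in the gas phase: the two values count as about the same.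

The free energy of activation is the difference in Gibbs free energy between the saddle point and the starting molecules, the quantity that enters a rate expression. The plain harmonic treatment brings a barrier of 36.2 kcal/mol above the separated molecules, in free energy (harmonic, 1 atm) at ωB97M-V/def2-TZVP//B3LYP-D3(BJ)/def2-SVP in the gas phase. The barrier, counted from the separated molecules, rises by 13.4 kcal/mol when free energy (harmonic, 1 atm) takes the place of electronic energy at B3LYP-D3(BJ)/def2-SVP in the gas phase. Does the handling of the low modes matter? The calculation arrives at a barrier of 37.1 kcal/mol above the separated molecules, in free energy (low modes after Grimme, 1 atm) at ωB97M-V/def2-TZVP//B3LYP-D3(BJ)/def2-SVP in the gas phase. The standard state is the last thing to ask about. The harmonic route then stands at a barrier of 34.3 kcal/mol above the separated molecules, in free energy (harmonic, 1 M) at ωB97M-V/def2-TZVP//B3LYP-D3(BJ)/def2-SVP in the gas phase, and the route with treated low modes at a barrier of 35.2 kcal/mol above the separated molecules, in free energy (low modes after Grimme, 1 M) at ωB97M-V/def2-TZVP//B3LYP-D3(BJ)/def2-SVP in the gas phase.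

What happens on the same geometries with another functional or basis set? The barrier in electronic energy above the separated molecules in the gas phase, always with the saddle point and the minima on both sides as optimised at B3LYP-D3(BJ)/def2-SVP, comes to 16.7 kcal/mol at B3LYP-D3(BJ)/def2-SVP, 24.4 kcal/mol at B3LYP/6-31G(d), 16.0 kcal/mol at B3LYP-D3(BJ)/6-31G(d), 20.7 kcal/mol at PBE0-D3(BJ)/def2-TZVP and 22.8 kcal/mol at ωB97M-V/def2-TZVP. Against the geometry's own level, in electronic energy in the gas phase, the change from B3LYP-D3(BJ)/def2-SVP to B3LYP/6-31G(d)//B3LYP-D3(BJ)/def2-SVP raises the barrier, counted from the separated molecules, by 7.7 kcal/mol. Next, in electronic energy in the gas phase, the change from B3LYP-D3(BJ)/def2-SVP to B3LYP-D3(BJ)/6-31G(d)//B3LYP-D3(BJ)/def2-SVP moves the barrier, counted from the separated molecules, by 0.7 kcal/mol: the two values count as about the same. Finally, in electronic energy in the gas phase, the change from B3LYP-D3(BJ)/def2-SVP to PBE0-D3(BJ)/def2-TZVP//B3LYP-D3(BJ)/def2-SVP raises the barrier, counted from the separated molecules, by 4.0 kcal/mol.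

Where does the step lead? The path shows a reaction energy of -19.9 kcal/mol between the minima at the two ends of the path, in electronic energy at B3LYP-D3(BJ)/def2-SVP in the gas phase. The calculation adds a reaction energy of -25.1 kcal/mol between the minima at the two ends of the path, in electronic energy at ωB97M-V/def2-TZVP//B3LYP-D3(BJ)/def2-SVP in the gas phase. The step has a reaction energy of -30.5 kcal/mol between the separate, relaxed molecules of the two sides, in electronic energy at ωB97M-V/def2-TZVP//B3LYP-D3(BJ)/def2-SVP in the gas phase. The blind forecast of -22.0 kcal/mol for the reaction energy in electronic energy between the separate, relaxed molecules of the two sides at ωB97M-V/def2-TZVP//B3LYP-D3(BJ)/def2-SVP in the gas phase lies 8.5 kcal/mol over the calculated value.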